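I start from the drawing: `CO[C:1]1=[C:5](OC)[C@@H:8](OC(C)=O)[C:3]1=O>>CO[C:1](/[C:5](OC)=[CH:8]/OC(C)=O)=[C:3]=O`. The forecaster thought of one ring opening in one move, with one barrier to cross. As drawn, from left to right, this step is an electrocyclic ring opening of a cyclobutenone to a vinylketene.

I read the atoms before anything else. The ring has four atoms: C1, C5, C8 and C3. C1 and C5 share the ring double bond, and each carries a methoxy group. C3 is the ring carbonyl carbon. C8 is the saturated ring carbon, with one hydrogen and the acetoxy group. I follow the electrons on the drawing now. C3-C8 breaks. C5-C8 rises to a double bond. C1-C5 drops to a single bond. C3-C1 rises to a double bond, and C3 ends up in the ketene. I commit to that reading of the drawing.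

Now the forecaster's reasoning. The forecaster reasoned that all the substituents should help. It expected the methoxy groups on C1 and C5 to feed electron density into the developing ketene and the new double bond. That should stabilise a partly delocalised transition state. The acetoxy group on C8 was expected to rotate outward as the ring opens. The forecaster argued that its oxygen lone pair would mix favourably with the breaking bond. That mixing should bring the barrier under that of a bare cyclobutenone. For the breaking bond, the forecaster pictured a stretched but still partly bonded pair of carbons. The donor groups were thought to allow somewhat earlier loosening. The forecaster concluded that a bond only partly broken and a ketene only partly formed would make a central transition state.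

I turn to the calculation and take the breaking bond. The optimised structures have C3-C8 measuring 1.57 Å at the reactant end of the path, and then C3-C8 measuring 2.28 Å at the transition state. The forecast of 2.12 Å for C3-C8 is 0.16 Å shorter than the calculated value.

My next question concerns the electrons. Charges are IAO charges and bond orders are Wiberg bond orders in the IAO basis, at B3LYP-D3(BJ)/def2-SVP. Which way do the charges on the two carbons of the breaking bond go? C3 carries 0.32 e on C3 at the reactant end of the path, and then 0.34 e on C3 at the transition state. C8 carries 0.02 e on C8 at the reactant end of the path, and then -0.06 e on C8 at the transition state.

How far have the four bonds come at the saddle? I write down C3-C8 with a bond order of 0.30. Beside it I write C3-C1 with a bond order of 1.37, C5-C8 with a bond order of 1.33 and C1-C5 with a bond order of 1.21. C3-C8 stands at 71% of its change in bond order. The blind forecast that the transition state would be central does not hold: the transition state is late.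

Does anything sit between the two ends? The path runs in one stage.

Energy remains. Unless something else is named, an energy here is an electronic energy at ωB97M-V/def2-TZVP on geometries from B3LYP-D3(BJ)/def2-SVP in the gas phase, and a barrier is counted from the minimum at the reactant end of the path. The two ends of the path are related by a reaction energy in electronic energy between the minima at the two ends of the path at ωB97M-V/def2-TZVP//B3LYP-D3(BJ)/def2-SVP in the gas phase that comes to 20.1 kcal/mol.

What does a surrounding continuum do to the climb? Going from the gas phase to the SMD (solvation model based on density) continuum model of acetonitrile at B3LYP-D3(BJ)/def2-SVP, in electronic energy, raises the barrier, counted from the minimum at the reactant end of the path, by 1.8 kcal/mol. Going from the gas phase to the SMD (solvation model based on density) continuum model of toluene at B3LYP-D3(BJ)/def2-SVP, in electronic energy, raises the barrier, counted from the minimum at the reactant end of the path, by 1.3 kcal/mol.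

I come back to the height itself. The barrier in electronic energy above the minimum at the reactant end of the path in the gas phase, always with the saddle point and the minima on both sides as optimised at B3LYP-D3(BJ)/def2-SVP, comes to 24.3 kcal/mol at B3LYP-D3(BJ)/def2-SVP, 25.5 kcal/mol at B3LYP/6-31G(d), 27.9 kcal/mol at M06-2X/6-311+G(d,p), 28.3 kcal/mol at M06-2X/6-31G(d) and 28.5 kcal/mol at ωB97M-V/def2-TZVP. The blind forecast of 26.0 kcal/mol for the barrier in electronic energy above the minimum at the reactant end of the path at ωB97M-V/def2-TZVP//B3LYP-D3(BJ)/def2-SVP in the gas phase lies 2.5 kcal/mol under the calculated value.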